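`CS(=O)(=O)[C:6]([CH:7]=[CH2:9])=[CH2:5].COCC[CH:2]=[O:3]`

How high is the barrier of the step below, and how far does that number differ from one level of theory to the next, on a single set of optimised structures?

The methylsulfonyl group stands on C6, an inner carbon of the diene, and C6 carries the methylene end C5 as its neighbour. The other side of C6 is bonded to C7, which bears one hydrogen and is joined to the second methylene end, C9. In the partner, the aldehyde carbon C2 bears one hydrogen and a methoxyethyl chain, and it is double-bonded to O3. The step as drawn is `CS(=O)(=O)[C:6]([CH:7]=[CH2:9])=[CH2:5].COCC[CH:2]=[O:3]>>COCC[C@H:2]1[CH2:5][C:6](S(C)(=O)=O)=[CH:7][CH2:9][O:3]1`. The step drawn here, read from left to right, is a hetero-Diels-Alder reaction of a diene with a heterodienophile.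

Two bonds form, C5-C2 and C9-O3. C2-O3 drops to a single bond, as do C5-C6 and C7-C9, while C6-C7 rises to a double bond. The product ring holds six atoms: O3, C2, C5, C6, C7 and C9. The methylsulfonyl group stays on C6. At the saddle point the reacting atoms form a ring of six atoms, and the shape is endo.

The saddle point and the minima on both sides were optimised at B3LYP-D3(BJ)/def2-SVP, and every other level below is a single point on those structures. How high is the barrier at the level of the geometry, and what does the reaction energy come to? What does each further level give, and how far does its barrier stand from the first number?

For all that comes next, unless the sentence names something else, read every energy as electronic energy at B3LYP-D3(BJ)/def2-SVP in the gas phase and every barrier as measured from the separated molecules. The calculation finds a 16.7 kcal/mol barrier above the separated molecules, in electronic energy at B3LYP-D3(BJ)/def2-SVP in the gas phase. Beside it stands a reaction energy that comes to -31.5 kcal/mol between the separate, relaxed molecules of the two sides, in electronic energy at B3LYP-D3(BJ)/def2-SVP in the gas phase.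

The first further level keeps the basis set and leaves out the dispersion term. The saddle point now has a 28.0 kcal/mol barrier above the separated molecules, in electronic energy at B3LYP/def2-SVP//B3LYP-D3(BJ)/def2-SVP in the gas phase. The two sides are separated by a reaction energy that comes to -25.3 kcal/mol between the separate, relaxed molecules of the two sides, in electronic energy at B3LYP/def2-SVP//B3LYP-D3(BJ)/def2-SVP in the gas phase. At B3LYP-D3(BJ)/def2-SVP, in electronic energy, the D3(BJ) dispersion term lowers the barrier, counted from the separated molecules, by 11.3 kcal/mol.

Another functional comes next, with a different basis set as well. The single points yield a 20.5 kcal/mol barrier above the separated molecules, in electronic energy at PBE0-D3(BJ)/def2-TZVP//B3LYP-D3(BJ)/def2-SVP in the gas phase. With it goes a reaction energy that comes to -34.7 kcal/mol between the separate, relaxed molecules of the two sides, in electronic energy at PBE0-D3(BJ)/def2-TZVP//B3LYP-D3(BJ)/def2-SVP in the gas phase. Going from B3LYP-D3(BJ)/def2-SVP to PBE0-D3(BJ)/def2-TZVP//B3LYP-D3(BJ)/def2-SVP, in electronic energy in the gas phase, raises the barrier, counted from the separated molecules, by 3.8 kcal/mol.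

A third functional is then taken with two basis sets, one after the other. With the basis set of the geometry, the saddle point has a 21.0 kcal/mol barrier above the separated molecules, in electronic energy at ωB97X-D/def2-SVP//B3LYP-D3(BJ)/def2-SVP in the gas phase. With it goes a reaction energy that comes to -36.9 kcal/mol between the separate, relaxed molecules of the two sides, in electronic energy at ωB97X-D/def2-SVP//B3LYP-D3(BJ)/def2-SVP in the gas phase. Going from B3LYP-D3(BJ)/def2-SVP to ωB97X-D/def2-SVP//B3LYP-D3(BJ)/def2-SVP, in electronic energy in the gas phase, raises the barrier, counted from the separated molecules, by 4.3 kcal/mol.

The second basis set remains. On the same structures there is a 26.6 kcal/mol barrier above the separated molecules, in electronic energy at ωB97X-D/def2-TZVP//B3LYP-D3(BJ)/def2-SVP in the gas phase. Next comes a reaction energy that comes to -30.4 kcal/mol between the separate, relaxed molecules of the two sides, in electronic energy at ωB97X-D/def2-TZVP//B3LYP-D3(BJ)/def2-SVP in the gas phase. Going from B3LYP-D3(BJ)/def2-SVP to ωB97X-D/def2-TZVP//B3LYP-D3(BJ)/def2-SVP, in electronic energy in the gas phase, raises the barrier, counted from the separated molecules, by 9.9 kcal/mol.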